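How far does the barrier of the step `Br[C:8]([CH:9]=[CH2:4])=[CH2:6].Fc1c(F)c(F)c(C[CH:1]=[O:7])c(F)c1F>>Fc1c(F)c(F)c(C[C@H:1]2[CH2:6][C:8](Br)=[CH:9][CH2:4][O:7]2)c(F)c1F` differ from level to level?

Two bonds have to be made, C6-C1 and C4-O7. C1-O7 drops to a single bond. C6-C8 drops to a single bond and C9-C4 drops to a single bond, while C8-C9 rises to a double bond. The bromine stays on C8, and the methylene carrying the pentafluorophenyl ring stays on C1. The product is a six-membered ring of C1, C6, C8, C9, C4 and O7, with its one carbon-carbon double bond between C8 and C9.

As drawn, from left to right, this step is a hetero-Diels-Alder reaction of a diene with a heterodienophile.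

The saddle point and the minima on both sides were optimised at B3LYP-D3(BJ)/def2-SVP in the gas phase. At the saddle point the reacting atoms form a ring of six atoms, and the shape is endo. Every other level named below is a single point on those geometries.

What happens to the barrier when only the basis set is exchanged, at B3LYP-D3(BJ)/6-31G(d)? What happens when the basis set stays and the functional is exchanged, at PBE0-D3(BJ)/def2-SVP and then at ωB97X-D/def2-SVP? For the energies that come next, the level is B3LYP-D3(BJ)/def2-SVP in the gas phase, the energies are given in electronic energy and a barrier is counted from the separated molecules, unless something else is named.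

Taking the exchanged basis set, with B3LYP-D3(BJ)/def2-SVP as the reference, B3LYP-D3(BJ)/6-31G(d)//B3LYP-D3(BJ)/def2-SVP moves the barrier, counted from the separated molecules, by no more than 0.8 kcal/mol, in electronic energy in the gas phase: the two values count as about the same. For the next functional on the original basis set, with B3LYP-D3(BJ)/def2-SVP as the reference, PBE0-D3(BJ)/def2-SVP//B3LYP-D3(BJ)/def2-SVP gives a barrier, counted from the separated molecules, that is 1.7 kcal/mol lower, in electronic energy in the gas phase. And for the remaining functional, with B3LYP-D3(BJ)/def2-SVP as the reference, ωB97X-D/def2-SVP//B3LYP-D3(BJ)/def2-SVP gives a barrier, counted from the separated molecules, that is 3.8 kcal/mol higher, in electronic energy in the gas phase.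

As for the barriers themselves, one set of structures, the saddle point and the minima on both sides as optimised at B3LYP-D3(BJ)/def2-SVP, gives a barrier in electronic energy above the separated molecules in the gas phase of 18.0 kcal/mol at B3LYP-D3(BJ)/def2-SVP, 17.2 kcal/mol at B3LYP-D3(BJ)/6-31G(d), 16.3 kcal/mol at PBE0-D3(BJ)/def2-SVP and 21.8 kcal/mol at ωB97X-D/def2-SVP.

What separates the two ends of the step? The calculation arrives at a reaction energy of -29.7 kcal/mol between the separate, relaxed molecules of the two sides, in electronic energy at B3LYP-D3(BJ)/def2-SVP in the gas phase. Beside it stands a reaction energy of -30.2 kcal/mol between the separate, relaxed molecules of the two sides, in electronic energy at B3LYP-D3(BJ)/6-31G(d)//B3LYP-D3(BJ)/def2-SVP in the gas phase. Then come a reaction energy of -38.3 kcal/mol between the separate, relaxed molecules of the two sides, in electronic energy at PBE0-D3(BJ)/def2-SVP//B3LYP-D3(BJ)/def2-SVP in the gas phase and a reaction energy of -35.5 kcal/mol between the separate, relaxed molecules of the two sides, in electronic energy at ωB97X-D/def2-SVP//B3LYP-D3(BJ)/def2-SVP in the gas phase.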